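Which bonds change in the step `N[C:4](O)=[O:2].C[CH2:3][CH:1](C)[NH2:7]>>[H]/[N:7]=[CH:1]/C.C[CH2:3][C:4](N)(O)[OH:2]`, and how high is its barrier? C4-C3 and O2-H7 have to be made, and C3-C1 and H7-N7 have to be broken. A carbon-carbon bond forms, a hydrogen-oxygen bond forms, a carbon-carbon bond breaks, a hydrogen-nitrogen bond breaks, a carbon-nitrogen single bond becomes a double bond and a carbon-oxygen double bond becomes a single bond: this step and the other members of its class, steps that start from two molecules, taken from a public data set and computed anew, share this pattern of bonds. In the steps of one class the same bonds change and the same ones share an atom; the members have at most 10 non-hydrogen atoms.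

One reactant is carbamic acid: C4 bears an amino group, a hydroxyl group and O2 as its carbonyl oxygen. The other is sec-butylamine: C1 bears a methyl group, a hydrogen, the amino nitrogen N7 and an ethyl group, whose methylene carbon is C3. N7 carries two hydrogens, one of them H7. The ethyl group changes its carbon partner, from C1 to C4, and H7 changes its partner from N7 to O2. C1-N7 rises to a double bond, and C4-O2 drops to a single bond. At the saddle point the reacting atoms C4, C3, C1, N7, H7 and O2 form a ring of six atoms. One product is ethanimine: C1, now doubly bonded to N7, bears a methyl group and a hydrogen, and N7 bears one hydrogen. The other product is a geminal diol: C4 now has four single bonds, to the ethyl group, the amino group and two hydroxyl groups, and O2 with H7 is one of these hydroxyl groups.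

Measured from the separated molecules, the two barriers share one level, B3LYP-D3(BJ)/def2-SVP, which also gave geometries and harmonic frequencies; each gas counts as ideal, 1 atm, 298.15 K; in this class two molecules meet at the saddle point. The Gibbs free energy of activation is the electronic barrier plus the changes in zero-point energy and thermal enthalpy, plus the entropy term, which is minus the temperature times the change in entropy. A correction of +9.9 kcal/mol leads from this step's barrier of 79.8 kcal/mol in electronic energy to 89.7 kcal/mol in free energy. +12.9 kcal/mol is the entropy term by itself: where two molecules moved and turned freely, one unit does so at the saddle point, and the rest has become vibration. Counted over 92 of the class's steps, the correction has a median of +11.3 kcal/mol; the middle four fifths reach from +9.6 kcal/mol to +12.6 kcal/mol; the step told here lies inside that range. To estimate a further step of this class, add 11.3 kcal/mol to its electronic barrier and expect to be within 1.7 kcal/mol, as for at least four in five counted steps. This step's own sum, 91.1 kcal/mol, misses the computed 89.7 kcal/mol by 1.4 kcal/mol: inside the margin. B3LYP-D3(BJ)/def2-SVP puts this step's electronic barrier too low: on the same geometries ωB97M-V/def2-TZVP gives 89.8 kcal/mol.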